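`Brc1ccc([C:9]#[N+:5][CH2-:8])cc1.CCN(C)[C:1]#[N:3]>>CCN(C)[C:1]1=[N:3][CH2:8][N:5]=[C:9]1c1ccc(Br)cc1`

`Fc1c(F)c(F)c([C:9]#[N+:5][CH2-:8])c(F)c1F.CCN(C)[C:1]#[N:3]>>CCN(C)[C:1]1=[N:3][CH2:8][N:5]=[C:9]1c1c(F)c(F)c(F)c(F)c1F`

One class holds both reactions shown: taken from left to right as drawn, either one is a 1,3-dipolar cycloaddition of a nitrile ylide to a cyano group.

The 4-bromophenyl member and the pentafluorophenyl member share the cyano partner and the same reacting atoms. The left-hand side of each is two molecules. One is the nitrile ylide: a methylene end, C8, with the formal negative charge, is bonded to N5, which has the formal positive charge, and N5 is triple-bonded to C9. The other is the cyano compound, with its triple bond C1-N3; C1 bears a nitrogen that holds one ethyl and one methyl group. The right-hand side of each is one molecule with no formal charges, built around a five-membered ring of three carbons and two nitrogens.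

The right-hand side has two new bonds: C9-C1 forms, and C8-N3 forms. Between them they close the ring. No bond is gone outright, but C1-N3 is a double bond on the right, and the triple bond of the ylide is a double bond there as well.

The one group that is changed is the aryl ring on C9. On both sides of each reaction it sits directly on C9, an atom whose bonds change. In the 4-bromophenyl member, the bromine stands on the ring carbon opposite the one joined to C9. In the pentafluorophenyl member, fluorine occupies all five free ring positions.

The four numbers rest on the structures optimised at B3LYP-D3(BJ)/def2-SVP, on which the harmonic frequencies are computed at the same level; both reaction energies are defined alike: the difference between the separate, relaxed molecules of the two sides, with the left-hand side subtracted; the four reaction energies are computed at B3LYP-D3(BJ)/def2-SVP for the gas phase; lower means further towards the negative; at 1.0 kcal/mol or less apart, two reaction energies are too close to call; each free energy is that of ideal gases at 1 atm and 298.15 K; a product that is one molecule has less free motion than the two reactants had, and only the free energy counts that loss of entropy.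

Taken in electronic energy, the reaction energy is -67.4 kcal/mol in the 4-bromophenyl member's case and -68.0 kcal/mol in the pentafluorophenyl member's; the two differ by 0.6 kcal/mol: too close to call.

The 4-bromophenyl member's reaction energy in free energy amounts to -47.0 kcal/mol, the pentafluorophenyl member's to -48.3 kcal/mol, so that the pentafluorophenyl member lies 1.3 kcal/mol lower.

Subtracting the 4-bromophenyl member's reaction energy from the pentafluorophenyl member's gives the energy of a formal exchange: the pentafluorophenyl member's reaction forwards, the 4-bromophenyl member's backwards.

Between electronic energy and free energy the shifts in reaction energy are +20.4 kcal/mol for the 4-bromophenyl member, +19.7 kcal/mol for the pentafluorophenyl member: the difference goes from -0.6 kcal/mol to -1.3 kcal/mol, a change of 0.7 kcal/mol.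

For this class the count runs over 42 pairs, which draw on 36 reactions: this change of the kind of energy shifts a reaction energy by 18.7 kcal/mol and the difference within a pair by 0.6 kcal/mol, median sizes; in eight pairs out of ten the difference changes by at most 1.3 kcal/mol; a lower member is named in electronic energy in 28 pairs; in free energy that member stays lower in 25, gives way in 1, and the call is too close in 2; the pairs counted for the class include this pair.

Looking ahead to the next pair of this class, the difference in electronic energy serves as the estimate in free energy, to within 1.3 kcal/mol eight times out of ten; in 25 of the 28 ranked pairs the lower member stays the same; one reaction energy alone shifts by 18.7 kcal/mol in the median, at least double the 0.6 kcal/mol of a difference; whether the harmonic treatment is right in itself, these counts do not say.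

Carried over unchanged, this pair's difference would be off by 0.7 kcal/mol, within the 1.3 kcal/mol allowed; in electronic energy no lower member can be named, while in free energy the pentafluorophenyl member lies lower.

How often such an estimate holds was counted on some computed cases of the class; for further cases it may hold less often.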